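The case is read best from the two partners as drawn. In `CC(=O)[N-:1][N+:7](C)=[CH2:8]` the atom C8 is a bare methylene, doubly bonded to N7, and N7 carries a methyl group and a formal positive charge. Its neighbour N1 carries a formal negative charge and an acetyl group. In `C[C:6]#[C:3]c1ccco1` the triple bond joins C6 and C3: C6 carries a methyl group, and C3 carries a furan ring, attached through the ring carbon next to the oxygen. The methylene C8 and the nitrogen N1 are the two ends that must bond to the alkyne, and the alkyne offers two carbons. That gives a fork. Path 1 forms C8-C6 and N1-C3 and leads to `CC(=O)[N:1]1[C:3](c2ccco2)=[C:6](C)[CH2:8][N:7]1C`, with the furan ring on the carbon bonded to N1. Path 2 forms C8-C3 and N1-C6 and leads to `CC(=O)[N:1]1[C:6](C)=[C:3](c2ccco2)[CH2:8][N:7]1C`, with the methyl group on the carbon bonded to N1 and the furan ring on the carbon bonded to the methylene. Each product as drawn holds a new five-membered ring with two adjacent nitrogens. On both paths C8-N7 drops to a single bond and C6-C3 drops to a double bond.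

From the structures alone, a preference could be argued. The forecaster reasoned that C8 would be the electrophilic end, since it stands on a formally positive nitrogen. It reasoned that the acylated N1 would be the nucleophilic end. The forecaster thought that the alkyne carbon remote from the furan ring would be the more nucleophilic, and that any charge developing at C3 would spread into the ring. The pairing of path 1 should match these polarities, with C6 meeting C8 and N1 closing onto C3. Path 2 would be a mismatch, with the methylene forced onto the furan-bearing carbon. The forecaster expected that path 1 would have the lower barrier, and it guessed a figure for the gap.

In what comes next, unless something else is named, barriers are counted from the separated molecules and given in electronic energy, in the gas phase, at ωB97M-V/def2-TZVP//B3LYP-D3(BJ)/def2-SVP. The blind forecast that path 1 would have the lower barrier does not hold: the barrier in electronic energy above the separated molecules at ωB97M-V/def2-TZVP//B3LYP-D3(BJ)/def2-SVP in the gas phase on path 1, 13.9 kcal/mol, is higher than that on path 2, 10.4 kcal/mol. As for the size of the gap, the blind forecast of 2.0 kcal/mol for the gap by which path 1 would lie below the other, both barriers taken in electronic energy above the separated molecules at ωB97M-V/def2-TZVP//B3LYP-D3(BJ)/def2-SVP in the gas phase, came out 5.5 kcal/mol too large.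

In the calculation, path 2 is favoured over path 1, of the paths computed, and the barrier in electronic energy above the separated molecules at ωB97M-V/def2-TZVP//B3LYP-D3(BJ)/def2-SVP in the gas phase of path 2 lies 3.5 kcal/mol below that of path 1.

Attention now moves to the two saddle points and to how far the new bonds have come on each. Here by bond order is meant the Wiberg bond order in the IAO basis, at B3LYP-D3(BJ)/def2-SVP. C8-C6 stands at 34% of its change in bond order at the transition state of path 1, and N1-C3 stands at 16% of its change in bond order. At the transition state of path 1, N1-C3 is less advanced than C8-C6. The other pairing comes next: C8-C3 stands at 32% of its change in bond order at the transition state of path 2, and N1-C6 stands at 20% of its change in bond order.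

Set side by side, the two saddle points can be put three questions. How much bond change has been made overall? The mean share of their change in bond order that the two forming bonds have made at the transition state of path 1, 25%, and that at the transition state of path 2, 26%, are about the same. How evenly is that change shared between the two new bonds? The synchronicity at the transition state of path 1, 0.63, is smaller than that at the transition state of path 2, 0.77. Where do the saddle points stand along the way from partners to ring? The transition state is early in both paths.

The two products come next, and for them the reaction energy in electronic energy between the separate, relaxed molecules of the two sides at ωB97M-V/def2-TZVP//B3LYP-D3(BJ)/def2-SVP in the gas phase on path 1, -59.8 kcal/mol, is higher than that on path 2, -63.3 kcal/mol. A last comparison concerns the barriers at the level of the geometries, where the barrier in electronic energy above the separated molecules at B3LYP-D3(BJ)/def2-SVP in the gas phase on path 1, 7.8 kcal/mol, is higher than that on path 2, 6.1 kcal/mol.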